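The forecaster could see the structures, the bonds that change, the level and the medium, and nothing of what the calculation found: no energy, no length, no charge. The reaction as drawn is `C[C@H:1]([C@H]1CN1)[OH:7]>>C[C:1]([C@H]1CN1)=[O:7].[H][H]`. In the alcohol, C1 carries a methyl group, H1, O7 and one carbon of a three-membered ring that holds a nitrogen, and O7 carries H7. Across the arrow, H1 and H7 leave as a hydrogen molecule and C1 ends up as a ketone carbon. So C1-H1 breaks, O7-H7 breaks, H1-H7 forms and C1-O7 rises to a double bond. The reacting atoms C1, H1, H7 and O7 form a ring of four atoms at the transition state.

The forecaster reasoned that two strong single bonds must break with scant compensation at the transition state. It thought the forming H1-H7 bond geometrically awkward. The forecaster judged that the methyl group should help the forming carbonyl a touch and that the ring on C1 should neither help nor hurt much. The forecaster concluded that the barrier should lie in the range usual for loss of hydrogen from an alcohol in one concerted move. Turning to the geometry, the forecaster reasoned that C1-H1 must stretch considerably, since H1 is the atom that has to travel toward H7. The forecaster expected O7-H7 to be elongated as well. The forecaster guessed a value for each of these two lengths. The forecaster concluded that the transition state should be late, with the carbon-oxygen bond shortened toward a carbonyl.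

Now to the calculation, and a word on its footing: the level is ωB97M-V/def2-TZVP//B3LYP-D3(BJ)/def2-SVP in the gas phase and the energies are given in electronic energy, unless something else is named; a barrier is counted from the minimum at the reactant end of the path. How high is the climb? The calculation gives a barrier of 87.1 kcal/mol in electronic energy above the minimum at the reactant end of the path at ωB97M-V/def2-TZVP//B3LYP-D3(BJ)/def2-SVP in the gas phase. The blind forecast of 81.0 kcal/mol for the barrier in electronic energy above the minimum at the reactant end of the path at ωB97M-V/def2-TZVP//B3LYP-D3(BJ)/def2-SVP in the gas phase was 6.1 kcal/mol too low. For the step as a whole it has a reaction energy in electronic energy between the minima at the two ends of the path at ωB97M-V/def2-TZVP//B3LYP-D3(BJ)/def2-SVP in the gas phase that comes to 19.4 kcal/mol.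

Next I go to the bond lengths, the part of a result I can picture. On the carbon side the optimised structures have a C1-H1 distance of 1.11 Å at the reactant end of the path, then a C1-H1 distance of 1.53 Å at the transition state. The forecast of 1.55 Å for C1-H1 was 0.02 Å too long, which counts as a hit. On the oxygen side they have an O7-H7 distance of 0.96 Å at the reactant end of the path, then an O7-H7 distance of 1.35 Å at the transition state. The forecast of 1.25 Å for O7-H7 was 0.10 Å too short, which counts as a hit. The hydrogen pair shows an H1-H7 distance of 1.02 Å, then an H1-H7 distance of 0.76 Å at the product end of the path.

Now for the electrons: by bond order is meant the Wiberg bond order in the IAO basis, by charge the IAO charge, at B3LYP-D3(BJ)/def2-SVP. The hydrogen coming off carbon appears as H1 with a charge of 0.10 e at the reactant end of the path, then H1 with a charge of -0.10 e at the transition state. The hydrogen coming off oxygen appears as H7 with a charge of 0.34 e at the reactant end of the path, then H7 with a charge of 0.34 e at the transition state.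

How far has each bond come? The two breaking bonds show a bond order of 0.35 for C1-H1 and a bond order of 0.21 for O7-H7. The forming bond and the carbon-oxygen bond show a bond order of 0.28 for H1-H7 and a bond order of 1.15 for C1-O7. H1-H7 has made 28% of its change in bond order, C1-H1 has made 63% of its change in bond order, and O7-H7 has made 76% of its change in bond order. The three forming and breaking bonds have made 55% of their change in bond order on average. The calculation also has a synchronicity of 0.75 at the transition state. Along the path the bonds change in one stage. The blind forecast that the transition state would be late does not hold: the transition state is central.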